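The reaction as drawn is `O[CH3:9].N=[C:2]=[N:8][CH:5]=[CH2:3]>>[H]/N=[C:2](\[N:8]=[CH:5]/[CH3:3])[CH2:9]O`. The forecaster thought of a group transfer of the ene type: H9 would move from C9 to the vinyl end carbon C3, and C9 would bond to the central carbon C2. The forecaster judged the step difficult. It reasoned that the carbon-hydrogen bond on C9 was strong and badly polarised for a transfer to an electron-rich alkene end. The hydroxyl group was expected to give only mild help at C9. C2 should be a good receiving end, but the side giving up H9 should carry almost no activation. The forecaster expected a climb beyond those of ordinary ene reactions, and it thought the nitrogen atoms would keep that climb under a purely hydrocarbon case. A strong bond broken toward a poorly matched acceptor should leave H9 roughly midway between C9 and C3. The forecaster expected both partial bonds to H9 to stretch by a comparable amount, with C3-H9 very slightly the longer. The forecaster concluded that the transition state would lie in the central region of the path.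

Now back to the drawing. Two bonds form, C3-H9 and C9-C2, and C9-H9 breaks. Along the chain, C2-N8 drops to a single bond, C5-N8 rises to a double bond and C3-C5 drops to a single bond. The atoms C9, H9, C3, C5, N8 and C2 make up the ring of six at the transition state. Partner A is `[CH3:9]O`, which bears H9 and C9, and partner B is `[CH2:3]=[CH:5][N:8]=[C:2]=N`, which bears C2, C3, C5 and N8.

The new bond to H9 is the place to begin, and the calculation has C3-H9 at 1.10 Å at the product end of the path, against C3-H9 at 1.29 Å at the transition state. The forecast of 1.42 Å for C3-H9 came out 0.13 Å too long. The bond being given up is the other side of the same transfer, and the optimised structures have C9-H9 at 1.11 Å at the reactant end of the path and C9-H9 at 1.56 Å at the transition state. The forecast of 1.38 Å for C9-H9 came out 0.18 Å too short. The carbon-carbon bond that closes the skeleton comes next, with C9-C2 at 2.39 Å and C9-C2 at 1.52 Å at the product end of the path.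

Lengths alone leave open how much bonding is there. For that, the bond orders are of Wiberg's kind, in the IAO basis, at B3LYP-D3(BJ)/def2-SVP. At the saddle point the ring carries a bond order of 0.57 for C3-H9 at the transition state, a bond order of 0.34 for C9-H9 and a bond order of 0.27 for C9-C2. The chain of carbon and nitrogen atoms shows a bond order of 1.59 for C2-N8, a bond order of 1.36 for C5-N8 and a bond order of 1.32 for C3-C5. Along the path the bonds change in one stage. Turning those bond orders into progress, C3-H9 has covered 60% of the way to its product bond order at the transition state, C9-H9 has covered 65% of the way to its product bond order and C9-C2 has covered 28% of the way to its product bond order. C9-H9 and C3-H9 are about equally far along at the transition state, and at the transition state, C3-H9 is further along than C9-C2. On average the three forming and breaking bonds stand at 51% of their change in bond order at the transition state, with a synchronicity of 0.78 at the transition state. The blind forecast that the transition state would be central holds: the saddle point is central.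

Then comes the cost of all this. Barriers are counted from the complex of the two partners; unless something else is named they are given in electronic energy, in the gas phase, at ωB97M-V/def2-TZVP//B3LYP-D3(BJ)/def2-SVP. A quick look at the orbitals of the two molecules gives the HOMO of partner A at -7.3 eV at B3LYP-D3(BJ)/def2-SVP and the LUMO of partner B at -0.9 eV at B3LYP-D3(BJ)/def2-SVP. The gap from the HOMO of partner B to the LUMO of partner A at B3LYP-D3(BJ)/def2-SVP, 8.0 eV, is larger than the gap from the HOMO of partner A to the LUMO of partner B at B3LYP-D3(BJ)/def2-SVP, 6.4 eV. For the height of the saddle point, the calculation has a barrier of 54.3 kcal/mol in electronic energy above the complex of the two partners at B3LYP-D3(BJ)/def2-SVP in the gas phase. Next is the bill for bending both partners into their saddle-point shapes. The 45.5 kcal/mol of electronic energy to distort partner A, the 35.6 kcal/mol of electronic energy to distort partner B and the electronic interaction energy of -34.2 kcal/mol between them add up to the barrier of 46.9 kcal/mol in electronic energy above the separated molecules at B3LYP-D3(BJ)/def2-SVP in the gas phase. Keep basis-set superposition in mind: with a double-zeta basis, partners that sit close use each other's basis functions, so the complex and the saddle point both come out a few kcal/mol too low relative to the separated molecules. Across the whole step the computed result is a -21.2 kcal/mol reaction energy in electronic energy between the minima at the two ends of the path at ωB97M-V/def2-TZVP//B3LYP-D3(BJ)/def2-SVP in the gas phase. The same saddle point also comes out at a barrier of 58.6 kcal/mol in electronic energy above the complex of the two partners at M06-2X/def2-TZVP//B3LYP-D3(BJ)/def2-SVP in the gas phase. That leaves the figure a chemist wants in hand when judging a step like this one, a barrier of 59.0 kcal/mol in electronic energy above the complex of the two partners at ωB97M-V/def2-TZVP//B3LYP-D3(BJ)/def2-SVP in the gas phase. The blind forecast of 47.0 kcal/mol for the barrier in electronic energy above the complex of the two partners at ωB97M-V/def2-TZVP//B3LYP-D3(BJ)/def2-SVP in the gas phase came out 12.0 kcal/mol too low.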